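The reactant `[H]/N=C1/CCCO1` is a five-membered ring that holds one oxygen atom and four carbon atoms, and one of these carbons carries an exocyclic imine group. With labels it is written `[H]/N=C1\OC[CH2:3][CH2:5]1`. C5 is the ring carbon next to the imine carbon, and it carries H5. C3 is the neighbour of C5 on the other side; it carries H3 and is joined to the methylene group that sits beside the ring oxygen. In this step C5-H5 breaks, C3-H3 breaks and H5-H3 forms, so dihydrogen leaves the ring. The C5-C3 bond rises to a double bond, drawn next to the imine in the product `[H]/N=C1/C=CCO1`. The four reacting atoms close a ring of four atoms at the transition state.

From the structures alone, the forecaster reasoned that a four-centre loss of dihydrogen should cost a great deal, since two strong bonds to hydrogen would have to stretch while the new bond is built with poor overlap. It expected the conjugation of the new double bond with the imine to trim the cost, and it expected the ring to help by keeping the two hydrogens on the same side. The forecaster judged that the two bonds to hydrogen would behave differently. H5 was expected to be the more acidic hydrogen, because C5 stands beside the imine carbon and could pass negative charge on to the nitrogen. H3 was expected to act like a hydride. The forecaster therefore expected C5-H5 to stretch ahead of the closing of H5-H3. It also expected a late transition state, with the two hydrogens already close. The path should then run in two stages through one saddle point: the stretch at C5 would come at the start, and the release of H3 with the closing of dihydrogen would come afterwards.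

Two conventions are needed for the walk along the path: barriers are counted from the minimum at the reactant end of the path; unless something else is named they are given in electronic energy, in the gas phase, at B3LYP-D3(BJ)/def2-SVP; and bond orders are Wiberg bond orders in the IAO basis. On the way up, the thing to look at is how the two bonds from carbon to hydrogen stand against the gap between the two hydrogens: 28% into the stretch of the path in which the bonds change, the electronic energy at B3LYP-D3(BJ)/def2-SVP in the gas phase stands at 95.4 kcal/mol above the minimum at the reactant end of the path; H5-H3 is 1.34 Å long (bond order 0.03), C5-H5 is 1.33 Å long (0.49), C3-H3 is 1.37 Å long (0.71). The next question is where the top of the path lies. On the position: the blind forecast that the transition state would be late does not hold: judged by how far the bond changes have come, the transition state is central. At that top the calculation gives a barrier of 109.4 kcal/mol in electronic energy above the minimum at the reactant end of the path at B3LYP-D3(BJ)/def2-SVP in the gas phase, and beside it stands a barrier of 113.4 kcal/mol in electronic energy above the minimum at the reactant end of the path at ωB97M-V/def2-TZVP//B3LYP-D3(BJ)/def2-SVP in the gas phase. On the height: the blind forecast of 98.0 kcal/mol for the barrier in electronic energy above the minimum at the reactant end of the path at B3LYP-D3(BJ)/def2-SVP in the gas phase came out 11.4 kcal/mol too low. Beyond the top, what remains to be inspected is the leaving dihydrogen and its remaining contact with C5 and C3: 93% into the stretch of the path in which the bonds change, the electronic energy at B3LYP-D3(BJ)/def2-SVP in the gas phase stands at 67.0 kcal/mol above the minimum at the reactant end of the path; H5-H3 is 0.78 Å long (bond order 0.81), C5-H5 is 2.07 Å long (0.00), C3-H3 is 1.95 Å long (0.01). On the sequence: the blind forecast that C5-H5 would change before H5-H3 along the path has the numbers leaning in its favour: the bond orders put C5-H5 ahead, though the lead is not wide enough on every measure for a firm call. On the shape of the path: the forecast that the path would run in two stages does not hold: the path has a single stage.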